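`COC[C:5]1=[CH:1][CH2:9][N:8]=[N:3][C@H:6]1c1ccccc1>>COC/[C:5]([CH:1]=[CH2:9])=[CH:6]\c1ccccc1.[N:8]#[N:3]`

`Cl[C:5]1=[CH:1][CH2:9][N:8]=[N:3][C@@H:6]1c1ccccc1>>Cl/[C:5]([CH:1]=[CH2:9])=[CH:6]\c1ccccc1.[N:8]#[N:3]`

Taken from left to right as drawn, the one reaction is a retro-Diels-Alder loss of dinitrogen from a 3,6-dihydropyridazine to a diene and so is the other.

One group separates the two reactions: C5 bears a methoxymethyl group in the methoxymethyl member and a chlorine atom in the chloro member. The left-hand side of each reaction is a single molecule, a six-membered ring with one double bond between two carbons and one between two nitrogens. In ring order the atoms are C5, C1, C9, N8, N3 and C6; C6 carries a phenyl group and one hydrogen, and C9 is a methylene carbon. The right-hand side of each holds two molecules: an open-chain diene, and dinitrogen, made up of N3 and N8. Two bonds are gone on the right, C9-N8 and C6-N3, and the ring is gone with them. C9-C1 rises to a double bond, C5-C6 rises to a double bond, and C1-C5 drops to a single bond. N3-N8, drawn double on the left, is a triple bond on the right. The chain of the diene runs from the terminal methylene carbon C9 through C1 and C5 to C6, which bears the phenyl group. On both sides the changed group stands on C5, itself an atom whose bonds change and a direct neighbour of C6, the carbon that parts from N3. In the chloro member the chlorine atom is bonded directly to C5; in the methoxymethyl member a methylene carbon is bonded to C5, and the oxygen stands two bonds from it.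

Two reaction energies within 1.0 kcal/mol of each other are too close to call; otherwise the more negative one is named as the lower; for both members the reaction energy is taken between the separate, relaxed molecules of the two sides, right-hand side less left-hand side; structures are not part of the comparison: reactants and products are those of B3LYP-D3(BJ)/def2-SVP, and so are the harmonic frequencies; only the kind of energy changes; level and medium stay B3LYP-D3(BJ)/def2-SVP and the gas phase; each free energy is that of ideal gases at 1 atm and 298.15 K; where one molecule becomes two, vibration is traded for the free motion of a further molecule, and the entropy so gained puts the reaction energy in free energy below the electronic one. Taken in electronic energy, the reaction energy is -33.5 kcal/mol in the methoxymethyl member's case and -37.0 kcal/mol in the chloro member's; the difference comes to 3.5 kcal/mol, and the lower value belongs to the chloro member. In free energy the reaction energy of the methoxymethyl member is -46.7 kcal/mol and that of the chloro member -51.8 kcal/mol; the chloro member's reaction energy is the lower of the two, by 5.1 kcal/mol. Run the chloro member's reaction forwards and the methoxymethyl member's backwards, on paper: the energy of that exchange is the chloro member's reaction energy less the methoxymethyl member's. On going from electronic energy to free energy the reaction energy of the methoxymethyl member shifts by -13.2 kcal/mol, the one of the chloro member by -14.8 kcal/mol; that takes the difference from -3.5 kcal/mol to -5.1 kcal/mol: a change of 1.6 kcal/mol. The count for this class covers 315 pairs built from 253 reactions: by size, reaction energies shift by 14.8 kcal/mol in the median and differences change by 0.4 kcal/mol; eight in ten differences change by no more than 0.8 kcal/mol; of 240 pairs with a lower member in electronic energy, that member is still the lower in free energy in 216, the other one in none, and the call is too close in 24; this pair is part of that count. If the pair is a new one of this class, take the difference as it stands in electronic energy and use that value in free energy: eight pairs out of ten stay within 0.8 kcal/mol; the lower member stays the lower in 216 of 240 pairs that can be ranked; one reaction energy alone shifts by 14.8 kcal/mol in the median, at least double the 0.4 kcal/mol of a difference; what is measured is the change of the kind of energy, not the error of the harmonic treatment. In this pair the difference changes by 1.6 kcal/mol, outside the rule's 0.8 kcal/mol; the chloro member stays the lower member, in electronic energy and in free energy.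

How often such an estimate holds was counted on some computed cases of the class; for further cases it may hold less often.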